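Bonds to make and break, straight off `C[c:6]1nc[cH:3][n:7][n:2]1.CS[C:8]#[CH:4]>>CS[c:8]1[cH:3]cn[c:6](C)[cH:4]1.[N:7]#[N:2]`: C6-C4 and C3-C8 form, C6-N2 and N7-C3 break. As drawn, from left to right, this step is a Diels-Alder reaction of a triazine or pyridazine with an alkyne in which dinitrogen leaves in the same kinetic step. From the saddle point the path followed at this level leads down to the aromatic ring and dinitrogen and passes the bicyclic adduct's geometry without stopping at a minimum. The ring partner `C[c:6]1nc[cH:3][n:7][n:2]1` is a triazine, a six-membered ring with three nitrogens: N2 and N7 are neighbours, and the third nitrogen carries no label. C6 bears a methyl group and sits between N2 and that unlabelled nitrogen. C3 bears a hydrogen and is bonded to N7. The other partner, `[CH:4]#[C:8]SC`, is a terminal alkyne: C4 bears a hydrogen, and C8 bears a methylthio group through its sulfur. The new ring in `CS[c:8]1[cH:3]cn[c:6](C)[cH:4]1` is a pyridine, six members, with C4 between C6 and C8 and with C3 bonded to C8. In that ring the methylthio group stands opposite the ring nitrogen, and the methyl group stands next to it. C4-C8, a triple bond in the alkyne, is a ring bond in the pyridine. N2-N7, a ring bond in the triazine, is the triple bond of the departing `N#N`. As its zero a barrier has the separated molecules; every barrier here is an electronic energy at B3LYP-D3(BJ)/def2-SVP; nothing was optimised in a solvent model: the gas-phase geometries are kept, and the energy in such a model is computed on them as they are. In a conductor-like polarizable continuum model of acetonitrile this step's barrier is 19.7 kcal/mol; in the SMD (solvation model based on density) continuum model of acetonitrile it is 20.3 kcal/mol; that makes a shift of +0.6 kcal/mol. Taking the 208 counted steps of the class together, a median shift of +0.9 kcal/mol is found, and a span of +0.4 kcal/mol to +1.4 kcal/mol for eight of ten; this step, itself counted, lies within that span. Should a further step of the class come up, the estimate of the barrier in the SMD model of acetonitrile is the value in the conductor-like model of acetonitrile plus 0.9 kcal/mol; the margin on that is 0.5 kcal/mol, the span's greatest distance from the median; that margin is on the change of model alone; with 0.5 kcal/mol of margin on 0.9 kcal/mol, eight cases of ten share the sign of the shift, while its size runs from +0.4 kcal/mol to +1.4 kcal/mol. Taking this step as the case, 19.7 kcal/mol plus 0.9 kcal/mol is 20.6 kcal/mol; the calculation in the SMD model of acetonitrile gives 20.3 kcal/mol, and that leaves 0.3 kcal/mol, inside the margin; the barrier in the conductor-like model of acetonitrile, left as it is, lies 0.6 kcal/mol from the value computed in the SMD model of acetonitrile.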